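In `O=c1o[cH:4][cH:7][cH:2][cH:8]1`, C4 is bonded to the ring oxygen and C8 to the carbonyl carbon of the ring, with C7 and C2 lying between them. In `CC[C:3](C=O)=[CH2:9]`, C3 carries an ethyl group and an aldehyde group, while C9 is the bare methylene end of the double bond C9-C3. The step under discussion is `O=c1o[cH:4][cH:7][cH:2][cH:8]1.CC[C:3](C=O)=[CH2:9]>>CC[C@:3]1(C=O)[C@@H:4]2OC(=O)[C@@H:8]([CH:2]=[CH:7]2)[CH2:9]1`.

The step drawn here, read from left to right, is a Diels-Alder reaction of a 2-pyrone with an alkene.

Two bonds form, C8-C9 and C4-C3. In the product as drawn, C2-C7 rises to a double bond and C9-C3 drops to a single bond. C3 there bears the ethyl and aldehyde groups alongside C4 and C9, which makes it a quaternary carbon.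

The forecaster reasoned that delocalisation through the lactone would make the ring a reluctant diene, and that the aldehyde group would activate the alkene to a limited degree. It thought the barrier would reflect both. It expected the two new bonds to form in one concerted passage through a single transition state. The forecaster reasoned that the bare terminal C9 would bond readily, and that the C4-C3 bond would stay long as C3 became quaternary. C8-C9 should then change earlier than C4-C3. The transition state would lie at a central point of the path, with both bonds partly made.

The level is B3LYP-D3(BJ)/def2-SVP in the gas phase, the energies are given in electronic energy and a barrier is counted from the complex of the two partners, unless something else is named. Throughout, by bond order is meant the Wiberg bond order in the IAO basis.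

Where on the path does the transition state lie? The transition state is reached at 46% of the stretch of the path in which the bonds change. As for its position, the blind forecast that the transition state would be central holds: early or late is judged here by the bond orders: on average the two forming bonds have come 40% of their way at the transition state (early under 40%, late over 60%), which makes it central; the place on the way, in per cent of the stretch, is a second measure.

As to the height of this saddle point, the calculation gives a 21.9 kcal/mol barrier in electronic energy above the complex of the two partners at ωB97M-V/def2-TZVP//B3LYP-D3(BJ)/def2-SVP in the gas phase. The path itself carries an 18.9 kcal/mol barrier in electronic energy above the complex of the two partners at B3LYP-D3(BJ)/def2-SVP in the gas phase. The blind forecast of 23.0 kcal/mol for the barrier in electronic energy above the complex of the two partners at B3LYP-D3(BJ)/def2-SVP in the gas phase came out 4.1 kcal/mol too high.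

Do C8-C9 and C4-C3 change together or one after the other? C8-C9 has made half of its change by 45% of the stretch of the path in which the bonds change, and C4-C3 has made half of its change by 63% of that stretch. At the saddle point, C8-C9 is further along than C4-C3 at the transition state. On the sequence, the blind forecast that C8-C9 would change before C4-C3 along the path has the numbers leaning in its favour: they put C8-C9 ahead, though not by enough on every measure for a firm call. For the course of the bond changes as a whole, the forecast that the path would run in one stage holds: along the path the bonds change in one stage.

For C8-C9 and C4-C3, at 50% of the stretch of the path in which the bonds change, the electronic energy at B3LYP-D3(BJ)/def2-SVP in the gas phase is 18.6 kcal/mol above the complex of the two partners, with C8-C9 at 1.97 Å (bond order 0.56), C4-C3 at 2.37 Å (0.32). Then, on C8-C9 and C4-C3 again, at 99% of that stretch the energy is -8.0 kcal/mol, with C8-C9 at 1.58 Å (bond order 0.94), C4-C3 at 1.72 Å (0.85).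

At 99% of that stretch the path is not yet at its end: the energy there lies 7.7 kcal/mol above the minimum at the product end of the path. The step has a reaction energy of -15.7 kcal/mol in electronic energy between the minima at the two ends of the path at B3LYP-D3(BJ)/def2-SVP in the gas phase. With the geometries unchanged, a better level, ωB97M-V/def2-TZVP, gives this step a reaction energy of -23.1 kcal/mol.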